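`CC(C)O[C:7]1=[CH:9][C@:8](C)([C:4](C)=O)[CH:3]=[CH:6]1`

C4-C3 has to be made and C4-C8 has to be broken in this step: `CC(C)O[C:7]1=[CH:9][C@:8](C)([C:4](C)=O)[CH:3]=[CH:6]1>>CC(C)O[C:7]1=[CH:6][C@@H:3]([C:4](C)=O)[C:8](C)=[CH:9]1`.

The step drawn here, read from left to right, is a [1,5]-sigmatropic shift of an acyl group around a cyclopentadiene ring.

What is the reactant? It is a ring of five carbons, running C8, C3, C6, C7, C9 and back to C8, with two double bonds drawn, C3-C6 and C7-C9. C8 is the one saturated ring atom. It bears a methyl group and the acetyl group, whose carbonyl carbon is C4, and it has no hydrogen. C3, C6 and C9 each bear one hydrogen. C7 bears the isopropoxy group through its oxygen.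

Where does the acetyl group go? It leaves C8 and arrives at C3, the ring neighbour of C8. C4 keeps its methyl group and its oxygen, so the group travels whole, and the ring stays a ring of five carbons.

What happens to the double bonds? Four ring bonds change order, along the path from C3 through C6, C7 and C9 to C8. C3-C6 drops to a single bond, and C6-C7 rises to a double bond. C7-C9 drops to a single bond, and C8-C9 rises to a double bond.

What is new in the product, `C[C:4](=O)[C@@H:3]1[CH:6]=[C:7](OC(C)C)[CH:9]=[C:8]1C`? C3 is now the saturated ring atom and the stereocentre, bearing its hydrogen and the acetyl group. C8 bears the methyl group alone and is now a carbon of a double bond. C7 still bears the isopropoxy group, now with C6 as its double-bond partner.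

Both barriers are electronic energies in the gas phase, counted from the reactant at its lowest located minimum, on geometries from B3LYP-D3(BJ)/def2-SVP. +0.4 kcal/mol: by so much this step's barrier moves from B3LYP/def2-SVP, 20.8 kcal/mol, to B3LYP-D3(BJ)/def2-SVP, 21.2 kcal/mol. Of its class 60 steps are computed alike: for them that move has a median of +0.3 kcal/mol, and eight of ten lie between -0.4 kcal/mol and +1.2 kcal/mol: this step lies inside that span. A small median move, +0.3 kcal/mol: on a next step of this class computed alike allow for 0.9 kcal/mol around the barrier at B3LYP/def2-SVP with the median added: so near the sum came to the barrier at B3LYP-D3(BJ)/def2-SVP in eight of ten or more of these steps. This step's own sum, 21.1 kcal/mol, misses its barrier at B3LYP-D3(BJ)/def2-SVP by 0.1 kcal/mol: within the allowance.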